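Which bonds between the labelled atoms have to be made and broken in `[CH:2]#[N+:1][NH-:8].CC(C)O[CH:6]=[CH2:7]>>CC(C)O[C@H:6]1[CH:2]=[N:1][NH:8][CH2:7]1`? The step drawn here, read from left to right, is a 1,3-dipolar cycloaddition of a nitrile imine to an alkene.

Two bonds form: C2-C6 and N8-C7. No bond breaks outright. C2-N1, triple in the first reactant, is double in the product, and C6-C7 drops to a single bond.

What are the two molecules? The first is a chain of three heavy atoms: C2 carries one hydrogen, N1 carries the formal positive charge, and N8 carries one hydrogen and the formal negative charge. The second is an isopropyl vinyl ether, with the oxygen of the isopropoxy group on C6 and with C7 as the methylene end.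

What does the product hold? It is a neutral ring of five atoms, C6, C2, N1, N8 and C7, with the isopropoxy group on C6, a stereocentre as drawn.

The barriers told here are electronic energies, all at B3LYP-D3(BJ)/def2-SVP; the zero of every barrier is the separated molecules; nothing was optimised in a solvent model: the gas-phase geometries are kept, and the energy in such a model is computed on them as they are. This step has a barrier of 9.4 kcal/mol in the gas phase and one of 10.6 kcal/mol in a conductor-like polarizable continuum model of toluene: the change of medium shifts the barrier by +1.2 kcal/mol. With 217 steps of this class counted, eight of ten shifts lie from +0.8 kcal/mol to +1.7 kcal/mol, around a median of +1.2 kcal/mol; this step is one of the counted; it lies within that span. When a further step of the class is taken up, the class's rule gives that step's barrier in the conductor-like model of toluene as the one in the gas phase plus 1.2 kcal/mol; the margin that goes with the estimate is 0.5 kcal/mol, the farthest that the span runs from its median; no error of a continuum model is in that margin, only the spread of the shift. For the step at hand, 9.4 kcal/mol plus 1.2 kcal/mol gives 10.6 kcal/mol, the very value computed in the conductor-like model of toluene, to the tenth; without the 1.2 kcal/mol of the rule the gap is 1.2 kcal/mol.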